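The cyano member is drawn as `N#C[C:5]1=[CH:7]CCCC1.FC(F)(F)[C:9](=[O:8])[O:10][OH:3]>>N#C[C@:5]12CCCC[C@H:7]1[O:3]2.FC(F)(F)[C:9]([OH:8])=[O:10]`, and the acetyl member as `CC(=O)[C:5]1=[CH:7]CCCC1.FC(F)(F)[C:9](=[O:8])[O:10][OH:3]>>CC(=O)[C@:5]12CCCC[C@H:7]1[O:3]2.FC(F)(F)[C:9]([OH:8])=[O:10]`. Each of the two reactions drawn here, read from left to right, is an epoxidation of an alkene by a peracid (the Prilezhaev reaction).

What stays the same in both reactions is the oxidant and the ring. The oxidant is a peracid: C9 carries a trifluoromethyl group, a double bond to O8 and a single bond to O10, and the chain runs on from O10 to O3 and from O3 to H3. The alkene in each member is a cyclohexene, a six-membered carbon ring with one double bond. That double bond is C5-C7; C7 carries one hydrogen, and the remaining four ring atoms are methylene groups. Both members form and break the same bonds. O3 binds both alkene carbons, forming C5-O3 and C7-O3, and O3-O10 breaks. H3 passes from one peracid oxygen to another: O3-H3 breaks and H3-O8 forms. C5-C7 drops to a single bond, C9-O8 drops to a single bond, and O10-C9 rises to a double bond. One group differs, and it sits on C5, an atom that gains a bond and stands next to C7. The cyano member has a cyano group there, a carbon triple-bonded to nitrogen; the acetyl member has an acetyl group, a carbonyl carbon bearing a methyl group. Each member gives an epoxide, a three-membered ring of two carbons and one oxygen fused to the six-membered ring. The other product in both is trifluoroacetic acid, with the former H3 on O8 and with O10 as its carbonyl oxygen.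

Both kinds of energy rest on the geometries computed at B3LYP-D3(BJ)/def2-SVP, and the harmonic frequencies are computed there too; a gap is called only where it is larger than 1.0 kcal/mol; the level and the medium stay the same throughout: B3LYP-D3(BJ)/def2-SVP, in the gas phase; the two barriers have the same kind of zero: the separated molecules; a zero-point-corrected energy holds the electronic energy and the zero-point energy of the harmonic vibrations. In electronic energy the barrier is 8.6 kcal/mol for the cyano member and 3.7 kcal/mol for the acetyl member: the acetyl member has the lower barrier, by 4.9 kcal/mol. In the zero-point-corrected energy, the cyano member has a barrier of 8.2 kcal/mol and the acetyl member one of 3.6 kcal/mol; the acetyl member's is the lower by 4.6 kcal/mol. Between electronic energy and the zero-point-corrected energy the two barriers move by -0.4 kcal/mol (the cyano member) and -0.1 kcal/mol (the acetyl member); with its sign, as the acetyl member's barrier less the cyano member's, the gap reads -4.9 kcal/mol and then -4.6 kcal/mol: a move of 0.3 kcal/mol. Across 551 counted pairs of 404 reactions in this class, barriers move by 0.2 kcal/mol in the median, gaps by 0.1 kcal/mol, each taken without its sign; in eight of ten pairs the gap moves by 0.3 kcal/mol at most; 390 of the pairs have a gap that is called in electronic energy: in the zero-point-corrected energy the order is kept in 380 of these, turned round in none and too close to call in 10; the count takes in this pair too. When a further pair of the class is taken up, the gap in electronic energy carries over to the zero-point-corrected energy as it is, within 0.3 kcal/mol in eight cases of ten; a single barrier is another matter: its median move, 0.2 kcal/mol, is at least twice the gap's, 0.1 kcal/mol; these numbers leave aside how near the harmonic treatment comes to the truth. This pair's own move of the gap, 0.3 kcal/mol, lies within the 0.3 kcal/mol that covers eight cases of ten; the pair's order holds: the acetyl member has the lower barrier in electronic energy and in the zero-point-corrected energy.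

How often such an estimate holds was counted on some computed cases of the class; for further cases it may hold less often.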